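Which groups sit on the reacting atoms? In the drawn reaction, `Fc1ccc([C:3]#[N+:5][O-:9])cc1.c1csc([C:7]#[CH:4])c1>>Fc1ccc(-[c:3]2[n:5][o:9][c:7](-c3cccs3)[cH:4]2)cc1`, C3 carries a fluorophenyl ring and is triply bonded to N5, which bears a formal positive charge and is joined to O9, which bears a formal negative charge. On the other partner, C7 carries a thiophene ring, and C4 carries a hydrogen atom. As drawn, from left to right, this step is a 1,3-dipolar cycloaddition of a nitrile oxide to an alkyne. Two bonds form, C3-C4 and O9-C7. The product holds a five-membered ring made of C3, N5, O9, C7 and C4.

What is known about the path between these structures? At the saddle point the reacting atoms form a ring of five atoms. That saddle point and the minima on both sides were optimised at B3LYP-D3(BJ)/def2-SVP, and every other level is a single point on those geometries.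

A sceptic asks what a barrier is worth when it comes from one level. How high is it at the level of the geometries, and how large is the energy of reaction? How far does each number differ elsewhere? What follows is electronic energy at B3LYP-D3(BJ)/def2-SVP in the gas phase, with each barrier counted from the separated molecules, wherever nothing else is named. The calculation arrives at a barrier of 10.4 kcal/mol in electronic energy above the separated molecules at B3LYP-D3(BJ)/def2-SVP in the gas phase. For the whole step it finds a reaction energy that comes to -82.0 kcal/mol in electronic energy between the separate, relaxed molecules of the two sides at B3LYP-D3(BJ)/def2-SVP in the gas phase.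

What happens when the functional stays and the basis set changes? The next single point brings a barrier of 13.0 kcal/mol in electronic energy above the separated molecules at B3LYP-D3(BJ)/def2-TZVP//B3LYP-D3(BJ)/def2-SVP in the gas phase. Beside it stands a reaction energy that comes to -75.9 kcal/mol in electronic energy between the separate, relaxed molecules of the two sides at B3LYP-D3(BJ)/def2-TZVP//B3LYP-D3(BJ)/def2-SVP in the gas phase. Set against B3LYP-D3(BJ)/def2-SVP, B3LYP-D3(BJ)/def2-TZVP//B3LYP-D3(BJ)/def2-SVP raises the barrier, counted from the separated molecules, by 2.6 kcal/mol; both barriers are in electronic energy in the gas phase.

What comes out with a different functional, taken with two basis sets in turn? One single point yields a barrier of 14.0 kcal/mol in electronic energy above the separated molecules at M06-2X/6-31G(d)//B3LYP-D3(BJ)/def2-SVP in the gas phase. For the step as a whole, the same calculation has a reaction energy that comes to -88.9 kcal/mol in electronic energy between the separate, relaxed molecules of the two sides at M06-2X/6-31G(d)//B3LYP-D3(BJ)/def2-SVP in the gas phase. Set against B3LYP-D3(BJ)/def2-SVP, M06-2X/6-31G(d)//B3LYP-D3(BJ)/def2-SVP raises the barrier, counted from the separated molecules, by 3.6 kcal/mol; both barriers are in electronic energy in the gas phase. The second basis set brings a barrier of 16.0 kcal/mol in electronic energy above the separated molecules at M06-2X/6-311+G(d,p)//B3LYP-D3(BJ)/def2-SVP in the gas phase. Its counterpart for the whole step is a reaction energy that comes to -81.9 kcal/mol in electronic energy between the separate, relaxed molecules of the two sides at M06-2X/6-311+G(d,p)//B3LYP-D3(BJ)/def2-SVP in the gas phase. Set against B3LYP-D3(BJ)/def2-SVP, M06-2X/6-311+G(d,p)//B3LYP-D3(BJ)/def2-SVP raises the barrier, counted from the separated molecules, by 5.6 kcal/mol; both barriers are in electronic energy in the gas phase.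

Two further functionals remain, each with its own basis set, and the same questions apply to both. What are the two numbers for the first of them? The calculation reports a barrier of 14.7 kcal/mol in electronic energy above the separated molecules at ωB97X-D/def2-SVP//B3LYP-D3(BJ)/def2-SVP in the gas phase, and next to it a reaction energy that comes to -88.0 kcal/mol in electronic energy between the separate, relaxed molecules of the two sides at ωB97X-D/def2-SVP//B3LYP-D3(BJ)/def2-SVP in the gas phase. Set against B3LYP-D3(BJ)/def2-SVP, ωB97X-D/def2-SVP//B3LYP-D3(BJ)/def2-SVP raises the barrier, counted from the separated molecules, by 4.3 kcal/mol; both barriers are in electronic energy in the gas phase. And for the last one? Its single point brings a barrier of 14.9 kcal/mol in electronic energy above the separated molecules at ωB97M-V/def2-TZVP//B3LYP-D3(BJ)/def2-SVP in the gas phase, and for the whole step a reaction energy that comes to -85.5 kcal/mol in electronic energy between the separate, relaxed molecules of the two sides at ωB97M-V/def2-TZVP//B3LYP-D3(BJ)/def2-SVP in the gas phase. Set against B3LYP-D3(BJ)/def2-SVP, ωB97M-V/def2-TZVP//B3LYP-D3(BJ)/def2-SVP raises the barrier, counted from the separated molecules, by 4.5 kcal/mol; both barriers are in electronic energy in the gas phase.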